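Two five-membered cyclic sulfones are compared, `C[C:3]1=[C:8](c2cccc(F)c2)[CH2:9][S:7](=O)(=O)[CH2:6]1` and `C[C:3]1=[C:8](F)[CH2:9][S:7](=O)(=O)[CH2:6]1`. In each ring, S7 carries two oxygen atoms and is bonded to the methylene carbons C6 and C9, while the double bond C3-C8 joins the remaining two ring atoms. C3 bears a methyl group in both molecules. The one difference stands on C8: a 3-fluorophenyl group in one member, a single fluorine atom in the other. The step is the loss of sulfur dioxide, written for the 3-fluorophenyl member as `C[C:3]1=[C:8](c2cccc(F)c2)[CH2:9][S:7](=O)(=O)[CH2:6]1>>C[C:3]([C:8](c1cccc(F)c1)=[CH2:9])=[CH2:6].O=[S:7]=O`. C9-S7 and C6-S7 break, C9-C8 and C3-C6 each rise to a double bond, and C8-C3 drops to a single bond. The varied group therefore sits on a reacting atom, directly next to C9, one of the two carbons that lose sulfur.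

From these structures the forecaster reasoned that the transition state would spread a pi system over C6, C3, C8 and C9. An aryl ring on C8 was expected to delocalize the charge and unpaired character building on C8 and C9, mistakenly in the case of C9, since allylic resonance carries these from C9 to C3, not into a group on the middle carbon C8. The forecaster pictured the flat aryl group as pressed against its neighbours in the reactant and expected relief as the ring opened. A fluorine atom on C8 was expected to do little for the pi system and should raise the barrier slightly. The forecaster concluded that the 3-fluorophenyl member would have the lower barrier and expected a definite gap in its favour.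

What follows is electronic energy at ωB97M-V/def2-TZVP on geometries from B3LYP-D3(BJ)/def2-SVP in the gas phase wherever nothing else is named, with each barrier counted from the reactant at its lowest located minimum. The blind forecast that the 3-fluorophenyl member would have the lower barrier does not hold: the barrier in electronic energy above the reactant at its lowest located minimum at ωB97M-V/def2-TZVP//B3LYP-D3(BJ)/def2-SVP in the gas phase for the 3-fluorophenyl member, 35.0 kcal/mol, is higher than that for the fluoro member, 33.9 kcal/mol. The barrier in electronic energy above the reactant at its lowest located minimum at ωB97M-V/def2-TZVP//B3LYP-D3(BJ)/def2-SVP in the gas phase of the 3-fluorophenyl member lies 1.1 kcal/mol above that of the fluoro member. As for the size of the gap, the blind forecast of 2.0 kcal/mol for the gap by which the 3-fluorophenyl member would lie below the other, both barriers taken in electronic energy above the reactant at its lowest located minimum at ωB97M-V/def2-TZVP//B3LYP-D3(BJ)/def2-SVP in the gas phase, came out 3.1 kcal/mol too large. The geometry optimisation supplies a second pair of barriers. The barrier in electronic energy above the reactant at its lowest located minimum at B3LYP-D3(BJ)/def2-SVP in the gas phase for the fluoro member, 20.0 kcal/mol, and that for the 3-fluorophenyl member, 20.6 kcal/mol, are about the same.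

Attention now turns to the two transition states. The transition state is central in both members. The bond beside the changed group comes up next. At C9, C9-S7 at the transition state of the 3-fluorophenyl member, 2.42 Å, is longer than that bond at the transition state of the fluoro member, 2.22 Å. The other carbon-sulfur bond stands on the opposite side of the ring. There, C6-S7 at the transition state of the 3-fluorophenyl member, 2.17 Å, is shorter than that bond at the transition state of the fluoro member, 2.35 Å. Within the fluoro member, C6-S7 at the transition state of the fluoro member, 2.35 Å, is longer than C9-S7, 2.22 Å. Within the 3-fluorophenyl member, C6-S7 at the transition state of the 3-fluorophenyl member, 2.17 Å, is shorter than C9-S7, 2.42 Å.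

The step ends in two separate molecules, the diene and sulfur dioxide. Between the two sides, the reaction energy in electronic energy between the separate, relaxed molecules of the two sides at ωB97M-V/def2-TZVP//B3LYP-D3(BJ)/def2-SVP in the gas phase for the 3-fluorophenyl member, 19.4 kcal/mol, is higher than that for the fluoro member, 15.1 kcal/mol.

The charges on the reacting atoms remain. Charges are IAO charges and bond orders are Wiberg bond orders in the IAO basis, at B3LYP-D3(BJ)/def2-SVP. Sulfur comes up next: the charge on S7 at the transition state of the fluoro member, 1.54 e, and that at the transition state of the 3-fluorophenyl member, 1.52 e, are about the same. On C6, the charge on C6 at the transition state of the 3-fluorophenyl member, -0.35 e, is more negative than that at the transition state of the fluoro member, -0.31 e. On C9, the ring carbon beside the changed group, the charge on C9 at the transition state of the 3-fluorophenyl member, -0.30 e, is more positive than that at the transition state of the fluoro member, -0.39 e. Does the charge on C9 go along with the barrier in this pair?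

In this pair the lower barrier in electronic energy above the reactant at its lowest located minimum at ωB97M-V/def2-TZVP//B3LYP-D3(BJ)/def2-SVP in the gas phase goes with the more negative charge on C9 at the transition state.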